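The forecaster pictured a bridge between two charged centres on reading this reaction: `Cc1noc([C@H]2C[C@H]3CC[C@@H]2[N@@H+:3]([C@:9](Oc2ccccc2)(OC(C)(C)C)[O-:5])C3)n1.[nH:8]1cccc[c:7]1=[O:6]>>c1([C@H]2C[C@@H]3C[N:3]([C@:9]([OH:5])(Oc4ccccc4)OC(C)(C)C)[C@H]2CC3)onc(C)n1.[n:8]1cccc[c:7]1[OH:6]`. As drawn, the step is a proton relay via 2-pyridone that turns a zwitterionic tetrahedral adduct into the neutral one. In the substrate, N3 carries H3 and a formal positive charge, and its neighbour C9 carries O5 with a formal negative charge, a phenoxy group and a tert-butoxy group. In the pyridone, H8 is bonded to the ring nitrogen N8, and O6 is the carbonyl oxygen on C7. Two bonds form, O5-H8 and H3-O6, and two break, N3-H3 and N8-H8. In the products, O5 is a hydroxyl oxygen on C9, N3 is a neutral amine nitrogen, and the second molecule is a hydroxypyridine with the former H3 on O6.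

The forecaster reasoned that such charge separation should be very costly in the gas phase. It argued, mistakenly, that the alkoxide oxygen O5 would be a far stronger base than the deprotonated pyridone; O5, stabilised by the nearby positive charge on N3, is in fact the weaker base. On that mistaken premise it expected O5 to pull the N8 proton toward itself very readily. The forecaster judged that the cycle of partners would need no large reorganisation. The barrier was thought to come mainly from tightening that cycle and moving the two protons. The forecaster expected one concerted but asynchronous transfer of both protons. H8 should move first, since the alkoxide was judged the strongest driving force. It expected N8-H8 to be strongly stretched at the saddle point, with H8 approaching O5. H3 should respond only once negative charge gathered on O6, and that should leave N3-H3 only modestly lengthened. The forecaster thought the electron-withdrawing oxadiazole ring would make that proton somewhat easier to release.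

The neural network potential OrbMol v2 supplied both energies and geometries. Gas-phase electronic energy is meant, counted from the minimum at the start of the path; at the reactant end the molecules lie together as a single complex.

What are the two breaking bonds like in the reactant? The reactant has N3-H3 of length 1.04 Å at the start of the path and an N8-H8 distance of 1.04 Å in the path's first minimum. How long are they at the saddle point? On the substrate side the optimised structure has an N3-H3 length of 1.13 Å at the transition state, and the forecast of 1.15 Å for N3-H3 is 0.02 Å longer than the calculated value. In the pyridone ring the saddle point shows N8-H8 measuring 1.47 Å at the saddle point. The forecast of 1.32 Å for N8-H8 is 0.15 Å shorter than the calculated value. Side by side, N8-H8 at the saddle point, 1.47 Å, is longer than N3-H3, 1.13 Å.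

What of the forming bonds? O5-H8 in the transition structure, 1.08 Å, is shorter than H3-O6, 1.43 Å. In the product both reach their final values, with an O5-H8 separation of 1.00 Å at the path's end and an H3-O6 distance of 1.00 Å in the path's last minimum.

Bond orders are Wiberg's, from GFN2-xTB. Around H8 the saddle point has O5-H8 with a bond order of 0.61 in the transition state and N8-H8 with a bond order of 0.25. Around H3 the same structure has N3-H3 with a bond order of 0.64 and H3-O6 with a bond order of 0.24. Among the carbon-oxygen bonds it has C9-O5 with a bond order of 1.10 and O6-C7 with a bond order of 1.35.

Now the energies. The step comes with a 0.4 kcal/mol reaction energy, between the minima at either end, where the products remain together as one complex. How high is the saddle point? The computation yields a 6.6 kcal/mol barrier. The blind forecast of 3.0 kcal/mol for the barrier lies 3.6 kcal/mol under the calculated value. A single conformer and arrangement of the partners was followed, and a lower one may exist. The potential was fitted to ωB97M-V in def2-TZVPD. A shift fitted to DFT on like steps lowered the energy of the saddle point by three tenths of a kcal/mol. Electronic energies contain no zero-point energy, and a hydrogen moves in this step.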